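The forecaster had a drawing and no numbers. It could see the atoms and the bonds that change; it could see no energy and no length from the calculation. This was the drawing: `c1(ccc(F)cc1)C1=NO[C@H](CO[c:2]2[cH:8][c:7]3oc(cc(C)c3cc2)=O)C1.[CH3:4]>>[CH3:4][C@H:8]1[C:2](C=Cc2[c:7]1oc(=O)cc2C)OC[C@@H]1CC(c2ccc(F)cc2)=NO1`. In kind, the step is an attack of a small carbon radical at a ring carbon of a six-membered aromatic ring.

In the substrate, C8 is the ring carbon that carries a hydrogen, and it stands between C7 and C2. C7 carries the ring oxygen of the lactone, and C2 carries the ether oxygen of the side chain. That side chain runs through a methylene group to a five-membered ring holding a nitrogen and an oxygen, and a fluorophenyl group is attached to that ring. The other partner is the methyl radical, whose carbon is C4. In the product, C8 holds C4 and its hydrogen, so C8 is a saturated carbon. C8-C4 is the one new bond drawn. C8-C2 and C7-C8 are drawn as single bonds in the product, and the radical centre is drawn at C2.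

The forecaster reasoned that breaking up the benzene ring would cost energy. It expected the reactive methyl radical and the strong new carbon-carbon bond to keep the barrier within bounds. It thought the unpaired electron would spread over the ring and into the lactone. The forecaster judged that this spread should lower the barrier slightly compared with plain benzene. The forecaster argued that the distant side chain should matter little. The forecaster reasoned that a clearly exothermic addition should have an early transition state. It expected C8-C4 to remain long there. The forecaster guessed one figure for the barrier and one for C8-C4 in the transition state.

Now to the calculation. For the numbers below, values are gas-phase electronic energy, measured from the separated molecules. Energies and coordinates rest on OrbMol v2, a neural network potential.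

For the addition at C8 the computation returns a barrier of 6.6 kcal/mol. The blind guess of 7.0 kcal/mol for the barrier was 0.4 kcal/mol too high. The whole step shows a reaction energy that comes to -20.6 kcal/mol between the isolated, relaxed molecules of the two sides. The barrier is that of one initial conformer.

Now the ring bonds at C8. The computed structures have C8-C2 at 1.39 Å at the reactant end and C7-C8 at 1.38 Å in the path's first minimum. Then come C8-C2 at 1.41 Å at the transition state and C7-C8 at 1.41 Å at the saddle point. The third pair is C8-C2 at 1.50 Å at the end of the path and C7-C8 at 1.49 Å in the path's last minimum.

The new bond itself appears as C8-C4 at 1.54 Å at the end of the path. Against that stands C8-C4 at 2.19 Å in the transition state. The guess of 2.30 Å for C8-C4 ended up 0.11 Å too long. The potential aims to copy ωB97M-V with def2-TZVPD. To match DFT on similar steps, the energy of the separated reactants was raised by four tenths of a kcal/mol.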